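The bonds to be made and broken are read from the drawn reaction, `CS[C:6]#[CH:4].C[S:5][OH:1]>>CS/[CH:6]=[CH:4]/[S@@:5](C)=[O:1]`: C6-H1 and C4-S5 form, and O1-H1 breaks. In the alkyne `[CH:4]#[C:6]SC`, C6 carries the methylthio group, while C4 is the terminal carbon and bears its own hydrogen. C6-C4 is a triple bond there and is drawn as a double bond in the product, while S5-O1 goes from a single to a double bond. In the sulfenic acid `C[S:5][OH:1]`, S5 bears a methyl group and O1, and O1 bears H1. The product `CS/[CH:6]=[CH:4]/[S@@:5](C)=[O:1]` has S5 attached to C4 and the former H1 attached to C6, while O1 stays on S5. S5 therefore ends with three neighbours: the methyl carbon, O1 and C4. As drawn, from left to right, this step is a syn addition of a sulfenic acid to an alkyne over five centres, giving the vinyl sulfoxide.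

How high is the saddle point on the way from the two molecules to this product? And how many different numbers can be quoted for that one saddle point? Unless the sentence names something else, read every energy as electronic energy at ωB97M-V/def2-TZVP on geometries from B3LYP-D3(BJ)/def2-SVP in the gas phase and every barrier as measured from the separated molecules. On this footing, the calculation finds a barrier of 9.5 kcal/mol in electronic energy above the separated molecules at ωB97M-V/def2-TZVP//B3LYP-D3(BJ)/def2-SVP in the gas phase.

The geometries can now stay fixed while the method used for the energy changes. What does each method assign to the same structures? Side by side, the barrier in electronic energy above the separated molecules in the gas phase, always with the saddle point and the minima on both sides as optimised at B3LYP-D3(BJ)/def2-SVP, comes to 3.8 kcal/mol at B3LYP-D3(BJ)/def2-SVP, 4.4 kcal/mol at B3LYP-D3(BJ)/6-31G(d), 12.2 kcal/mol at ωB97X-D/6-311+G(d,p), 8.5 kcal/mol at ωB97X-D/def2-SVP and 9.5 kcal/mol at ωB97M-V/def2-TZVP. Each of these values can also be set against the one from the method that supplied the geometries. One comparison keeps the functional and exchanges the basis set. Going from B3LYP-D3(BJ)/def2-SVP to B3LYP-D3(BJ)/6-31G(d)//B3LYP-D3(BJ)/def2-SVP, in electronic energy in the gas phase, moves the barrier, counted from the separated molecules, by 0.6 kcal/mol: the two values count as about the same. A second comparison exchanges the functional and keeps the basis set. Going from B3LYP-D3(BJ)/def2-SVP to ωB97X-D/def2-SVP//B3LYP-D3(BJ)/def2-SVP, in electronic energy in the gas phase, raises the barrier, counted from the separated molecules, by 4.7 kcal/mol. A third comparison exchanges both the functional and the basis set. Going from B3LYP-D3(BJ)/def2-SVP to ωB97X-D/6-311+G(d,p)//B3LYP-D3(BJ)/def2-SVP, in electronic energy in the gas phase, raises the barrier, counted from the separated molecules, by 8.4 kcal/mol.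

Where does the step lead in energy? The step has a -18.0 kcal/mol reaction energy in electronic energy between the minima at the two ends of the path at B3LYP-D3(BJ)/def2-SVP in the gas phase. It shows a -26.5 kcal/mol reaction energy in electronic energy between the minima at the two ends of the path at ωB97M-V/def2-TZVP//B3LYP-D3(BJ)/def2-SVP in the gas phase.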